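What does this sulfur ring give on the product side, and which bonds are gone there?

Start from the drawing and the groups on and next to the reacting atoms: `CC[C:6]1=[C:3](OC)[CH2:7][S:2](=O)(=O)[CH2:5]1>>CC[C:6]([C:3](OC)=[CH2:7])=[CH2:5].O=[S:2]=O`. As drawn, from left to right, this step is a cheletropic loss of sulfur dioxide from a 3-sulfolene to a diene.

The reactant is a five-membered ring of sulfur and four carbons. S2 carries two doubly bonded oxygens, and its two ring neighbours, C7 and C5, are methylene carbons. C7 is joined to C3, which bears a methoxy group; C5 is joined to C6, which bears an ethyl group. C3 and C6 are the two ends of the ring's carbon-carbon double bond. On the product side stand two molecules. One is sulfur dioxide, with S2 and its two oxygens. The other is the diene, an open chain of four carbons in the order C5, C6, C3, C7. The bonds C7-S2 and C5-S2 break. C7-C3 rises to a double bond, and C6-C5 rises to a double bond as well, each with a methylene end. C3-C6 drops to a single bond, which links the two new double bonds.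

The energies are electronic, in the gas phase; by reaction energy is meant the difference between the separate, relaxed molecules of the two sides; one set of geometries, optimised at B3LYP-D3(BJ)/def2-SVP, serves both levels. This step's reaction energy reads 5.5 kcal/mol at B3LYP-D3(BJ)/def2-SVP and 14.9 kcal/mol at ωB97M-V/def2-TZVP; that is a shift of +9.4 kcal/mol. Over 493 counted steps of this class, the shift has a median of +8.8 kcal/mol, eight of ten from +7.6 kcal/mol to +10.1 kcal/mol; this step is among those counted and lies inside that span. On a further step of the class, add 8.8 kcal/mol to its reaction energy at B3LYP-D3(BJ)/def2-SVP to estimate the one at ωB97M-V/def2-TZVP, with a margin of 1.3 kcal/mol, that span's farthest reach from its median; what the margin covers is the shift's spread among the counted steps, not the error of either level. This step by the rule: 5.5 kcal/mol plus 8.8 kcal/mol comes to 14.3 kcal/mol; at ωB97M-V/def2-TZVP the calculation gives 14.9 kcal/mol; the difference, 0.6 kcal/mol, is inside the margin.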